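What could the forecaster see? It had the two structures, the list of bonds that change, the level and the medium, and it had no number from the calculation. Partner A is `[CH3:2][C:5](=O)OO`, which bears C2 and C5, and partner B is `[H]/[N:4]=[CH:9]/C`, which bears N4 and C9. C2-C5 breaks, C9-C2 forms and N4-C5 forms, while C9-N4 drops to a single bond. The methyl carbon C2 thus moves from C5 to C9, and C2, C5, N4 and C9 form a ring of four atoms at the transition state.

The forecaster reasoned that a saturated carbon has no lone pair or pi system to bridge two centres. It judged methyl the worst migrating group and it thought C2-C5 a strong bond. The forecaster concluded that the methyl shift would be the costly part, and it guessed a figure for the barrier. The forecaster pictured the methyl group bridging C5 and C9 roughly midway between them. It expected both partial bonds to be stretched, with C2-C5 somewhat shorter than C9-C2. The forecaster argued that N4 would approach the carbonyl carbon C5 as a nucleophile. It reasoned that N4-C5 would be largely formed while the methyl group would stand only midway; it concluded that the transition state would be central.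

Does a single saddle point join the two ends? The path runs in one stage, and the saddle point carries a single imaginary frequency of 816i cm-1. What does reaching it cost? Before an energy can mean anything, its terms must be fixed: the level is ωB97M-V/def2-TZVP//B3LYP-D3(BJ)/def2-SVP in the gas phase and the energies are given in electronic energy, unless something else is named; a barrier is counted from the complex of the two partners. Which partner pays for the change of shape? The electronic distortion energy of partner A at B3LYP-D3(BJ)/def2-SVP in the gas phase, 74.4 kcal/mol, is larger than that of partner B, 9.7 kcal/mol. What do the partners get back from each other? The calculation finds an electronic interaction energy of -9.2 kcal/mol between the two distorted partners at the transition state at B3LYP-D3(BJ)/def2-SVP in the gas phase. The 74.4 kcal/mol of electronic energy to distort partner A, the 9.7 kcal/mol of electronic energy to distort partner B and the electronic interaction energy of -9.2 kcal/mol between them add up to the barrier of 74.9 kcal/mol in electronic energy above the separated molecules at B3LYP-D3(BJ)/def2-SVP in the gas phase. The figure to test is a barrier of 77.4 kcal/mol in electronic energy above the complex of the two partners at ωB97M-V/def2-TZVP//B3LYP-D3(BJ)/def2-SVP in the gas phase. The blind forecast of 52.0 kcal/mol for the barrier in electronic energy above the complex of the two partners at ωB97M-V/def2-TZVP//B3LYP-D3(BJ)/def2-SVP in the gas phase came out 25.4 kcal/mol too low. And the two ends of the path? Here the calculation gives a -28.7 kcal/mol reaction energy in electronic energy between the minima at the two ends of the path at ωB97M-V/def2-TZVP//B3LYP-D3(BJ)/def2-SVP in the gas phase.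

The geometry comes next, and with it a second convention: charges are IAO charges and bond orders are Wiberg bond orders in the IAO basis, at B3LYP-D3(BJ)/def2-SVP. Where does the methyl carbon stand relative to C9? The optimised structures have C9-C2 at 1.53 Å at the product end of the path and C9-C2 at 2.27 Å at the transition state. The forecast of 2.15 Å for C9-C2 came out 0.12 Å too short, which counts as a hit. And relative to C5? The computed path takes this bond from C2-C5 at 1.50 Å at the reactant end of the path to C2-C5 at 1.89 Å at the transition state. The forecast of 2.05 Å for C2-C5 came out 0.16 Å too long. The bond to nitrogen shows N4-C5 at 1.35 Å at the product end of the path and N4-C5 at 1.51 Å at the transition state. And the motion across the saddle point? Of the stretching of the three forming and breaking bonds in the imaginary mode, C2-C5 makes up 65%, and of the stretching of the three forming and breaking bonds in the imaginary mode, C9-C2 makes up 24%.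

How far has each bond come at that point? C9-C2 has made 27% of its change in bond order at the transition state, while N4-C5 has made 66% of its change in bond order. C2-C5 has made 45% of its change in bond order, and on average the three forming and breaking bonds stand at 46% of their change in bond order. As a measure of balance between the bonds, the saddle point carries a synchronicity of 0.78 at the transition state. The blind forecast that the transition state would be central holds: this is a central transition state.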